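What can be said before any calculation? Only what the drawing carries. The reactant `O=[c:3]1[o:6][n:1][c:7]([CH:4]2CC2)[o:2]1` is a five-membered ring of two carbons, two oxygens and one nitrogen. C3 carries the exocyclic oxygen and is bonded to O2 and O6. C7 is bonded to N1 and O2, and it carries the cyclopropyl group through C4. N1 is bonded to O6. The products are `O=[C:3]=[O:6]` and `[O:2]=[C:7]=[N:1][CH:4]1CC1`, so N1-O6, C3-O2 and C4-C7 must break, and C4-N1 must form.

What should happen along the way? The forecaster pictured one motion with no free nitrene on N1. It reasoned that the cyclopropyl group would migrate as carbon dioxide leaves. The forecaster judged the N1-O6 bond to be the weak point. The forecaster argued that the bent bonds of the cyclopropyl group could reach toward N1 and should lower the cost of the migration. The forecaster expected a barrier within reach on heating. For the whole step, the forecaster reasoned that two very stable cumulated products should outweigh a ring with a weak bond. It expected the bond bookkeeping to favour the products heavily.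

A number means nothing until its terms are stated. Energies are given in electronic energy at ωB97M-V/def2-TZVP//B3LYP-D3(BJ)/def2-SVP in the gas phase, unless something else is named, and a barrier is counted from the reactant at its lowest located minimum. How high is the saddle point, then? The step has to pass a 45.1 kcal/mol barrier in electronic energy above the reactant at its lowest located minimum at ωB97M-V/def2-TZVP//B3LYP-D3(BJ)/def2-SVP in the gas phase. The blind forecast of 33.0 kcal/mol for the barrier in electronic energy above the reactant at its lowest located minimum at ωB97M-V/def2-TZVP//B3LYP-D3(BJ)/def2-SVP in the gas phase was 12.1 kcal/mol too low.

And what separates the two ends of the step? The step ends with a reaction energy in electronic energy between the separate, relaxed molecules of the two sides at ωB97M-V/def2-TZVP//B3LYP-D3(BJ)/def2-SVP in the gas phase that comes to -33.9 kcal/mol. As for the two sides, the blind forecast of -65.0 kcal/mol for the reaction energy in electronic energy between the separate, relaxed molecules of the two sides at ωB97M-V/def2-TZVP//B3LYP-D3(BJ)/def2-SVP in the gas phase was 31.1 kcal/mol too low.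

Does the barrier depend on where the count starts? The path has its own starting point, and there the calculation finds a 44.2 kcal/mol barrier in electronic energy above the minimum at the reactant end of the path at ωB97M-V/def2-TZVP//B3LYP-D3(BJ)/def2-SVP in the gas phase.

Does one level suffice? The next comparison keeps the geometries fixed and changes the energy evaluation alone. The barrier in electronic energy above the reactant at its lowest located minimum in the gas phase, always with the saddle point and the minima on both sides as optimised at B3LYP-D3(BJ)/def2-SVP, comes to 42.0 kcal/mol at B3LYP-D3(BJ)/def2-SVP, 41.4 kcal/mol at B3LYP-D3(BJ)/6-31G(d), 49.4 kcal/mol at PBE0-D3(BJ)/def2-SVP, 46.0 kcal/mol at ωB97X-D/def2-TZVP and 45.1 kcal/mol at ωB97M-V/def2-TZVP. Each level can also be set against the level of the geometry itself. Going from B3LYP-D3(BJ)/def2-SVP to ωB97X-D/def2-TZVP//B3LYP-D3(BJ)/def2-SVP, in electronic energy in the gas phase, raises the barrier, counted from the reactant at its lowest located minimum, by 4.0 kcal/mol. Going from B3LYP-D3(BJ)/def2-SVP to PBE0-D3(BJ)/def2-SVP//B3LYP-D3(BJ)/def2-SVP, in electronic energy in the gas phase, raises the barrier, counted from the reactant at its lowest located minimum, by 7.4 kcal/mol. Going from B3LYP-D3(BJ)/def2-SVP to B3LYP-D3(BJ)/6-31G(d)//B3LYP-D3(BJ)/def2-SVP, in electronic energy in the gas phase, moves the barrier, counted from the reactant at its lowest located minimum, by 0.5 kcal/mol, which counts as about the same.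

What remains to ask is whether a surrounding medium moves the saddle point. Two continuum models answer for each of two media. Going from the gas phase to a conductor-like polarizable continuum model of acetonitrile at B3LYP-D3(BJ)/def2-SVP, in electronic energy, moves the barrier, counted from the reactant at its lowest located minimum, by 0.3 kcal/mol, which counts as about the same, and going from the gas phase to the SMD (solvation model based on density) continuum model of acetonitrile at B3LYP-D3(BJ)/def2-SVP, in electronic energy, moves the barrier, counted from the reactant at its lowest located minimum, by 0.1 kcal/mol, which counts as about the same. Going from the gas phase to a conductor-like polarizable continuum model of toluene at B3LYP-D3(BJ)/def2-SVP, in electronic energy, moves the barrier, counted from the reactant at its lowest located minimum, by 0.1 kcal/mol, which counts as about the same, and going from the gas phase to the SMD (solvation model based on density) continuum model of toluene at B3LYP-D3(BJ)/def2-SVP, in electronic energy, moves the barrier, counted from the reactant at its lowest located minimum, by 0.0 kcal/mol, which counts as about the same.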